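`COC(=O)O[C@H]1C[C@@:2]2(C)[N:3]=[N:5][C@@H:4]1[N:8]=[N:9]2`

Look first at what sits on the reacting atoms. C2 carries a methyl group and is joined to the ring methylene, while C4 carries one hydrogen and is bonded to the ring carbon that bears the methyl carbonate group. Here is the step as drawn: `COC(=O)O[C@H]1C[C@@:2]2(C)[N:3]=[N:5][C@@H:4]1[N:8]=[N:9]2>>COC(=O)O[C@H]1C[C:2](C)=[N:3][N:5]=[CH:4]1.[N:8]#[N:9]`. The step drawn here, read from left to right, is a retro-Diels-Alder loss of dinitrogen from the bicyclic adduct of an azine and an alkene.

What has to happen? C2-N9 and N8-C4 break, and the N9-N8 unit leaves as dinitrogen. C2-N3 and C4-N5 rise to double bonds, N5-N3 drops to a single bond, and a six-membered ring remains.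

What should you expect from the structures alone? The forecaster reasoned that the barrier would come from breaking two carbon-nitrogen sigma bonds ahead of the triple bond and the new double bonds. It thought the adjacent azo unit would lower that cost. The forecaster expected a strong driving force from the nitrogen-nitrogen triple bond. The new conjugated azine fragment was expected to add further stabilisation. Loss of the bicyclic framework should help as well.

How high is the climb, then? To fix terms, barriers are counted from the reactant at its lowest located minimum; unless something else is named they are given in electronic energy, in the gas phase, at ωB97M-V/def2-TZVP//B3LYP-D3(BJ)/def2-SVP. For this saddle point the calculation finds a barrier of 12.3 kcal/mol in electronic energy above the reactant at its lowest located minimum at ωB97M-V/def2-TZVP//B3LYP-D3(BJ)/def2-SVP in the gas phase. The blind forecast of 36.0 kcal/mol for the barrier in electronic energy above the reactant at its lowest located minimum at ωB97M-V/def2-TZVP//B3LYP-D3(BJ)/def2-SVP in the gas phase came out 23.7 kcal/mol too high.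

Now walk through the kinds of energy, and watch one saddle point take several values. Your next stop is a barrier of 10.5 kcal/mol in electronic energy with zero-point energy above the reactant at its lowest located minimum at ωB97M-V/def2-TZVP//B3LYP-D3(BJ)/def2-SVP in the gas phase. After it comes a barrier of 10.8 kcal/mol in enthalpy above the reactant at its lowest located minimum at ωB97M-V/def2-TZVP//B3LYP-D3(BJ)/def2-SVP in the gas phase. The harmonic treatment then gives a barrier of 10.1 kcal/mol in free energy (harmonic, 1 atm) above the reactant at its lowest located minimum at ωB97M-V/def2-TZVP//B3LYP-D3(BJ)/def2-SVP in the gas phase. Grimme's treatment of the low modes brings a barrier of 10.2 kcal/mol in free energy (low modes after Grimme, 1 atm) above the reactant at its lowest located minimum at ωB97M-V/def2-TZVP//B3LYP-D3(BJ)/def2-SVP in the gas phase.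

What is a standard state? For dissolved species it is the reference concentration at which every species is taken to stand when a free energy is quoted. On that footing the harmonic treatment yields a barrier of 10.1 kcal/mol in free energy (harmonic, 1 M) above the reactant at its lowest located minimum at ωB97M-V/def2-TZVP//B3LYP-D3(BJ)/def2-SVP in the gas phase. Grimme's low modes yield a barrier of 10.2 kcal/mol in free energy (low modes after Grimme, 1 M) above the reactant at its lowest located minimum at ωB97M-V/def2-TZVP//B3LYP-D3(BJ)/def2-SVP in the gas phase.

From where do you count? Every barrier so far starts from the reactant at its lowest located minimum. The minimum at the reactant end of the path is a starting point of its own, and from there you find a barrier of 12.3 kcal/mol in electronic energy above the minimum at the reactant end of the path at ωB97M-V/def2-TZVP//B3LYP-D3(BJ)/def2-SVP in the gas phase.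

Where does the step lead? The two sides show a -36.5 kcal/mol reaction energy in electronic energy between the separate, relaxed molecules of the two sides at ωB97M-V/def2-TZVP//B3LYP-D3(BJ)/def2-SVP in the gas phase. The blind forecast of -48.0 kcal/mol for the reaction energy in electronic energy between the separate, relaxed molecules of the two sides at ωB97M-V/def2-TZVP//B3LYP-D3(BJ)/def2-SVP in the gas phase came out 11.5 kcal/mol too low. The two ends of the path show a -37.7 kcal/mol reaction energy in electronic energy between the minima at the two ends of the path at ωB97M-V/def2-TZVP//B3LYP-D3(BJ)/def2-SVP in the gas phase. Those same minima give a -35.3 kcal/mol reaction energy in electronic energy between the minima at the two ends of the path at B3LYP-D3(BJ)/def2-SVP in the gas phase.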